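The bonds at stake are read off the drawn step, `O=[N+]([O-])c1ccc(C[C:1]#[CH:9])cc1.C[B:8](C)[Cl:4]>>C[B:8](C)/[CH:9]=[C:1](/Cc1ccc([N+](=O)[O-])cc1)[Cl:4]`: C9-B8 forms, C1-Cl4 forms and B8-Cl4 breaks, while C9-C1 is drawn triple on the left and double on the right. As drawn, from left to right, this step is a haloboration of an alkyne, boron and the halogen adding to one side over four centres. Partner A is `[CH:9]#[C:1]Cc1ccc([N+](=O)[O-])cc1`, which bears C1 and C9, and partner B is `C[B:8](C)[Cl:4]`, which bears Cl4 and B8. C9 is the alkyne end that bears hydrogen. C1 bears the methylene group linking it to a ring with a nitro group. B8 carries two methyl groups besides Cl4.

Three questions are open. How long are the three bonds at the saddle point? Which of them has come furthest? Which partner gives up electrons?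

The optimised transition state, with a single imaginary frequency of 304i cm-1, has C9-B8 at 1.71 Å and C1-Cl4 at 2.48 Å and B8-Cl4 at 2.02 Å at the transition state. At the ends of the path stand B8-Cl4 measuring 1.79 Å at the reactant end of the path, C9-B8 measuring 1.57 Å at the product end of the path and C1-Cl4 measuring 1.75 Å. For the progress of each bond, the charges are IAO charges and the bond orders are of Wiberg's kind, in the IAO basis, at B3LYP-D3(BJ)/def2-SVP. C9-B8 stands at 62% of its change in bond order at the transition state; B8-Cl4 stands at 39% of its change in bond order; C1-Cl4 stands at 20% of its change in bond order. Placed in sequence, at the transition state, C9-B8 is further along than B8-Cl4, and at the transition state, C1-Cl4 is less advanced than B8-Cl4. As for the position on the path, the transition state is central, and the three forming and breaking bonds have made 40% of their change in bond order on average at the transition state.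

The direction of electron flow comes next. Partner A has given up 0.31 e of charge at the transition state, and partner B has taken up 0.31 e of charge at the transition state. The atom C1 has a charge of -0.02 e on C1 at the reactant end of the path and then a charge of 0.19 e on C1 at the transition state, while Cl4 has a charge of -0.12 e on Cl4 at the reactant end of the path and then a charge of -0.27 e on Cl4 at the transition state.

How high is the barrier? For the energies, unless something else is named, barriers are counted from the complex of the two partners and given in electronic energy, in the gas phase, at M06-2X/def2-TZVP//B3LYP-D3(BJ)/def2-SVP. The calculation arrives at a barrier of 24.5 kcal/mol in electronic energy above the complex of the two partners at M06-2X/def2-TZVP//B3LYP-D3(BJ)/def2-SVP in the gas phase.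

What does it cost to bend each partner into shape? In the computed structures, the electronic distortion energy of partner B at B3LYP-D3(BJ)/def2-SVP in the gas phase, 27.0 kcal/mol, is larger than that of partner A, 16.5 kcal/mol. Set against the attraction between the bent partners, the 16.5 kcal/mol of electronic energy to distort partner A, the 27.0 kcal/mol of electronic energy to distort partner B and the electronic interaction energy of -31.6 kcal/mol between them add up to the barrier of 11.9 kcal/mol in electronic energy above the separated molecules at B3LYP-D3(BJ)/def2-SVP in the gas phase.

Where does the step end? The path closes with a reaction energy that comes to -5.6 kcal/mol in electronic energy between the minima at the two ends of the path at M06-2X/def2-TZVP//B3LYP-D3(BJ)/def2-SVP in the gas phase.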